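`CC(C)/[CH:1]=[CH:3]/[O:2][CH2:7]/[CH:4]=[CH:5]\C`

You have an isopropyl group on C1 and a methyl group on C5, the two carbons at the ends of the reacting chain: `CC(C)/[CH:1]=[CH:3]/[O:2][CH2:7]/[CH:4]=[CH:5]\C>>CC(C)[C@H:1]([C@H:5](C)[CH:4]=[CH2:7])[CH:3]=[O:2]`. The step drawn here, read from left to right, is a Claisen-type [3,3]-sigmatropic rearrangement of an allyl vinyl or allyl aryl ether, sulfide or amine. What is the reactant? It is an ether with O2 in the middle. On one side of O2 stands C3, joined by a double bond to C1. On the other side stands the methylene carbon C7, joined to C4, and C4 is joined by a double bond to C5. What is the product? It is an aldehyde whose carbonyl carbon is C3, and it ends in a vinyl group made of C4 and C7. Which bonds change? O2-C7 breaks and C1-C5 forms. C3-O2 rises to a double bond, and C7-C4 rises to a double bond. C1-C3 drops to a single bond, and C4-C5 drops to a single bond. In the product, C1 and C5 each hold one hydrogen and are drawn as stereocentres. Nothing was optimised in a solvent model: the gas-phase geometries are kept, and the energy in such a model is computed on them as they are; a barrier is counted from the reactant at its lowest located minimum; all barriers rest on electronic energies from B3LYP-D3(BJ)/def2-SVP. This step's barrier is 27.1 kcal/mol in the gas phase and 25.4 kcal/mol in a conductor-like polarizable continuum model of acetonitrile; the shift with the change of medium is -1.7 kcal/mol. Among the steps counted for the class, 2,229 in all, this change of medium moves the barrier by -1.2 kcal/mol in the median; -2.1 kcal/mol to -0.2 kcal/mol covers eight of ten steps; this step is one of the counted; it lies within that span. Where a further step of this class comes in, the class's rule gives that step's barrier in the conductor-like model of acetonitrile as the one in the gas phase less 1.2 kcal/mol; the margin on that is 1.0 kcal/mol, the farthest that the span runs from its median; no error of a continuum model is in that margin, only the spread of the shift; the margin of this class is larger than half of its median shift (1.0 kcal/mol against 1.2 kcal/mol): in eight of ten counted steps the barrier shifts the same way, by -2.1 kcal/mol at one end and -0.2 kcal/mol at the other. Taking this step as the case, 27.1 kcal/mol less 1.2 kcal/mol is 25.9 kcal/mol, and the calculation in the conductor-like model of acetonitrile has 25.4 kcal/mol, a distance of 0.5 kcal/mol, inside the margin; with nothing taken off the gap would be 1.7 kcal/mol.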